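The groups on the reacting atoms can be read off the labelled drawing: `[H]/N=[C:4](/C)[N:6](C)C/[CH:1]=[CH:8]\O>>[H]/N=[C:4](/C)[C@H:8](O)[C@@H:1]1C[N:6]1C`. A carbon-carbon bond forms, a carbon-nitrogen bond forms, a carbon-nitrogen bond breaks and a carbon-carbon double bond becomes a single bond: this step and the other members of its class, steps that start from one molecule, taken from two public data sets and computed anew, share this pattern of bonds. In the steps of one class the same bonds change and the same ones share an atom; the members have at most 10 non-hydrogen atoms. In the reactant C4 is an amidine carbon: it bears a methyl group, a doubly bonded imine nitrogen carrying hydrogen, and N6 as its single-bonded nitrogen. N6 bears a methyl group and a methylene group, and that methylene links it to C1. C1 and C8 are the two carbons of an enol double bond, each with one hydrogen; C8 also bears the hydroxyl group. The reactant is an open chain with no ring. Two bonds form and one breaks: C4-C8 forms, N6-C1 forms and N6-C4 breaks; C8-C1 drops to a single bond. At the saddle point C4, C8, C1 and N6 form a ring of four atoms. The product holds a new three-membered aziridine ring of N6, C1 and the methylene carbon. N6 now bears the two ring carbons and its methyl group, and C1 bears C8 and one hydrogen beside its two ring bonds. C8 carries hydroxyl, hydrogen, C1 and C4, and the imine carbon C4 has exchanged N6 for C8. Counted from the minimum at the reactant end of the path: electronic energies, gas phase, geometries from B3LYP-D3(BJ)/def2-SVP throughout. 79.3 kcal/mol at B3LYP/def2-SVP, 78.9 kcal/mol at B3LYP-D3(BJ)/def2-SVP: this step's barrier moves by -0.4 kcal/mol between the two. Of its class 182 steps are computed alike: for them that move has a median of -0.7 kcal/mol, and eight of ten lie between -1.8 kcal/mol and +0.2 kcal/mol: this step lies inside that span. A median move of -0.7 kcal/mol is less than the scatter around it: the allowance counts for more than the median; for a next step computed alike expect the barrier at B3LYP-D3(BJ)/def2-SVP within 1.1 kcal/mol of its barrier at B3LYP/def2-SVP plus the class's median: the sum lay that near in eight of ten or more of the steps counted. Left as it stands, this step's 79.3 kcal/mol at B3LYP/def2-SVP lies 0.4 kcal/mol from its barrier at B3LYP-D3(BJ)/def2-SVP; once the median is added the distance is 0.3 kcal/mol (the sum: 78.6 kcal/mol): within the allowance. This step is itself among the 182 steps counted.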